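The reaction is `Br[c:5]1c[cH:6][cH:10][cH:4][c:2]1[O:8][CH2:3][CH:12]=[CH2:7]>>Br[C:5]1=C[CH:6]=[CH:10][C@@H:4]([CH2:7][CH:12]=[CH2:3])[C:2]1=[O:8]`. As drawn, the reactant is a benzene ring that carries an allyloxy group and, on the neighbouring ring carbon, a bromine atom; the product is a brominated cyclohexadienone with an allyl group on its one saturated ring carbon. Two bonds are exchanged: C4-C7 forms and O8-C3 breaks. Six of the labelled atoms form a ring at the transition state, in a chair shape.

The IAO charges on the labelled atoms, at B3LYP-D3(BJ)/def2-SVP, in e, each at the reactant end of the path, at the transition state and at the product end: C4 -0.16, -0.15, -0.15; C2 0.19, 0.26, 0.35; O8 -0.36, -0.44, -0.40; C3 -0.04, -0.15, -0.28; C12 -0.14, -0.16, -0.11; C7 -0.28, -0.20, -0.22; C10 -0.14, -0.14, -0.11; C6 -0.14, -0.15, -0.16; C5 -0.09, -0.11, -0.12. C3 is the methylene carbon of the allyl group, bonded to the ether oxygen O8 in the reactant and drawn as a terminal alkene carbon in the product; among the labelled atoms C3 has become more negative by 0.11 e on the way to the transition state, more than any other.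

Once more in the order reactant end of the path, transition state, product end, the bonds that change have these Wiberg orders (IAO basis, at B3LYP-D3(BJ)/def2-SVP): C4-C7 0.00, 0.36, 0.94; O8-C3 0.92, 0.27, 0.00; C2-O8 1.03, 1.48, 1.82; C3-C12 1.02, 1.52, 1.96; C4-C2 1.38, 1.17, 0.95; C12-C7 1.97, 1.42, 1.04; C4-C10 1.44, 1.27, 1.03; C2-C5 1.35, 1.15, 1.04; C10-C6 1.43, 1.57, 1.80. O8-C3 is the bond between the ether oxygen and the allyl methylene group, and C4-C7 joins the unsubstituted ring carbon next to the oxygen-bearing carbon to the terminal alkene carbon of the allyl group; of the bonds that form or break, O8-C3, which breaks, has come furthest at the transition state, 71% of its change in bond order, and C4-C7, which forms, least, 39%. The synchronicity at the transition state is 0.71: it is counted only over the bonds that form or break (C4-C7 and O8-C3), not over those that only change their order, and 1 would mean that all of them have gone through the same share of their change in bond order. The transition state has a single imaginary frequency of 358i cm-1; of the stretching of the two forming and breaking bonds in that mode C4-C7 makes up the largest share, 53%. The Wiberg orders of an atom's own changing bonds, summed at the reactant end of the path, then at the transition state, then at the product end: C3 (O8-C3 and C3-C12): 1.94, 1.79, 1.96, with its lowest value at the transition state.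

For this transfer of the allyl group from O8 to C4, the calculation gives a 38.9 kcal/mol barrier in electronic energy above the reactant at its lowest located minimum at ωB97M-V/def2-TZVP//B3LYP-D3(BJ)/def2-SVP in the gas phase.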